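On seeing `c12c(O)[cH:1][cH:4][c:3](O)c1C(=O)C(NCc1ccccc1)=CC2=O.[CH3:5]>>c1cccc(CNC2=CC(=O)C3=C([C:3](O)=[CH:4][C@@H:1]([C]3O)[CH3:5])C2=O)c1`, the forecaster thought of a simple radical addition to a ring. The step is an attack of a small carbon radical at a carbon of a six-membered aromatic ring.

What do the drawn structures show? The substrate has two fused six-membered rings. One bears two carbonyl groups and a benzylamino group. The other bears two hydroxyl groups and the ring carbons C1 and C4, each with one hydrogen. The methyl carbon C5 bonds to C1, and C1-C5 is the one new bond. In the product C1 carries the methyl group and a hydrogen, and the neighbouring carbon with its hydroxyl group is drawn as the radical centre. There C4-C1 becomes a single bond and C3-C4 turns into a double bond.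

How high should the barrier be? The forecaster pictured the unpaired electron moving onto the hydroxyl-bearing neighbour of C1 and spreading into one of the quinone carbonyls. It expected this radical to be better stabilised than a simple cyclohexadienyl radical. Addition here should therefore cost less electronic energy than addition to plain benzene. The forecaster argued that two species joining into one would pay an entropy penalty at the saddle point, and that this penalty would come on top of the electronic barrier.

And the forming bond? The forecaster judged the methyl radical to be reactive and nearly neutral in polarity. It expected an early transition state with a long C1-C5 bond, and it reasoned that the exothermic addition would favour that length.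

Now for the calculation. The measure is gas-phase free energy (298 K, 1 atm, low modes treated after Grimme), from the separated molecules. Behind both energies and geometries stands a neural network potential, OrbMol v2.

For the addition the calculation returns a barrier that comes to 14.9 kcal/mol, and the blind forecast of 14.5 kcal/mol for the barrier was 0.4 kcal/mol too low. One initial conformer lies behind the barrier.

What about the two sides of the step? They are separated by a reaction energy that comes to -16.7 kcal/mol between the separated, relaxed molecules of the two sides.

What happens in the ring? The substrate has a C4-C1 length of 1.36 Å in the path's first minimum and C3-C4 at 1.41 Å at the path's start. Next comes C4-C1 at 1.38 Å in the transition state beside a C3-C4 separation of 1.40 Å in the transition structure. The product shows C4-C1 measuring 1.49 Å at the path's product end and C3-C4 at 1.35 Å at the path's product end.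

Then the new bond. The product holds C1-C5 at 1.54 Å at the path's product end. The saddle point has C1-C5 at 2.32 Å at the transition state, and the forecast of 2.30 Å for C1-C5 ended up 0.02 Å too short. The potential mimics ωB97M-V/def2-TZVPD. To match DFT on similar steps, the energy of the separated reactants was raised by four tenths of a kcal/mol.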